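The two starting materials, `CC(=O)c1ccc([C:10]2=[C:4](Cl)[C:1](=[O:6])[C:9](=[O:2])[O:5]2)cc1` and `COc1ccc([C:10]2=[C:4](Cl)[C:1](=[O:6])[C:9](=[O:2])[O:5]2)cc1`, share a five-membered ring made of O5, C9, C1, C4 and C10. C9 and C1 carry the carbonyl oxygens O2 and O6, C4 carries the chlorine, and C10 carries an aryl ring. That aryl ring is where the two differ: a 4-acetylphenyl group in one member, a 4-methoxyphenyl group in the other. The acetyl or methoxy group stands at the para position of the ring. It touches no reacting atom, but the ring that holds it is bonded directly to C10, an atom whose bonds change.

The drawn product tells what has to happen. O5-C9 breaks and C9-C1 breaks, and C9 leaves with O2 as carbon monoxide. O5-C10 rises to a double bond, C4-C10 drops to a single bond, C1-C4 rises to a double bond, and C9-O2 rises to a triple bond.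

The forecaster reasoned that C10 would pick up carbonyl character toward O5 as the ring opened. It reasoned that this shift would put transient positive character on C10. The forecaster judged that the aryl ring on C10 would be the place to share that charge. A para methoxy group should support such a site strongly, and a para acetyl group should withdraw from it. The forecaster expected the 4-methoxyphenyl member to have the lower barrier. It reasoned that the charge on C10 would be partial and spread over the ring and O5, and that this would limit the gap.

Energies are given in electronic energy at ωB97M-V/def2-TZVP//B3LYP-D3(BJ)/def2-SVP in the gas phase, unless something else is named, and a barrier is counted from the reactant at its lowest located minimum. The blind forecast that the 4-methoxyphenyl member would have the lower barrier does not hold: the barrier in electronic energy above the reactant at its lowest located minimum at ωB97M-V/def2-TZVP//B3LYP-D3(BJ)/def2-SVP in the gas phase for the 4-acetylphenyl member, 32.6 kcal/mol, is lower than that for the 4-methoxyphenyl member, 34.0 kcal/mol. As for the size of the gap, the blind forecast of 1.5 kcal/mol for the gap by which the 4-methoxyphenyl member would lie below the other, both barriers taken in electronic energy above the reactant at its lowest located minimum at ωB97M-V/def2-TZVP//B3LYP-D3(BJ)/def2-SVP in the gas phase, came out 2.9 kcal/mol too large. The barrier in electronic energy above the reactant at its lowest located minimum at ωB97M-V/def2-TZVP//B3LYP-D3(BJ)/def2-SVP in the gas phase of the 4-methoxyphenyl member lies 1.4 kcal/mol above that of the 4-acetylphenyl member.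

Now the transition state of each member. O5 is the atom joined to C10, the carbon that holds the aryl ring. The bond to look at next is O5-C9, and then C9-C1, the other bond that breaks at C9. The bond orders are of Wiberg's kind, in the IAO basis, at B3LYP-D3(BJ)/def2-SVP. The two members are about the same in the O5-C9 distance, the C9-C1 distance, the mean share of their change in bond order that the two breaking bonds have made and the synchronicity, all at the transition state. O5-C9 is further along than C9-C1 at the transition state of the 4-acetylphenyl member. On the place of the saddle point along the path, the transition state is late in both members.

The step ends in carbon monoxide and the opened chain, and the reaction energy in electronic energy between the separate, relaxed molecules of the two sides at ωB97M-V/def2-TZVP//B3LYP-D3(BJ)/def2-SVP in the gas phase for the 4-methoxyphenyl member, 21.6 kcal/mol, is higher than that for the 4-acetylphenyl member, 20.1 kcal/mol. Back to the barriers. The barrier in electronic energy above the reactant at its lowest located minimum at B3LYP-D3(BJ)/def2-SVP in the gas phase for the 4-acetylphenyl member, 35.0 kcal/mol, is lower than that for the 4-methoxyphenyl member, 36.6 kcal/mol.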